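Let us start with what is drawn on the board, `CS[C@@H:2]([CH2:8][CH:4]=[CH2:6])[CH:1]=[CH2:9]`. C2 is the saturated carbon, and it carries three things: the methylthio group, the vinyl group made of C1 and C9, and the methylene C8. C8 leads on to the second vinyl group, C4 and C6. The six carbons C1, C9, C6, C4, C8 and C2 can close a ring of six atoms, and the transition state has the chair shape. C6-C9 forms. C8-C2 breaks. C2-C1 rises to a double bond and C4-C8 rises to a double bond. C1-C9 drops to a single bond and C6-C4 drops to a single bond. We end at `CS/[CH:2]=[CH:1]/[CH2:9][CH2:6][CH:4]=[CH2:8]`, where the sulfur now stands directly on the C2 end of an alkene.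

How high should the climb be? The forecaster reasoned that C2 would belong to a delocalized allyl-like fragment with partial radical character at the transition state. It reasoned that the neighbouring sulfur would donate its lone pair there, so the barrier should come out under that of the unsubstituted parent diene.

What about the two sides? The forecaster argued that the parent shift would be thermoneutral, so the substituent should decide the sign. It reasoned that the sulfur lone pair would conjugate with the new alkene, and that a terminal alkene turned internal should help the product as well.

Before any energy goes on the board we fix our convention: barriers are counted from the reactant at its lowest located minimum; unless something else is named they are given in electronic energy, in the gas phase, at ωB97M-V/def2-TZVP//B3LYP-D3(BJ)/def2-SVP. For this saddle point the calculation gives a 39.2 kcal/mol barrier in electronic energy above the reactant at its lowest located minimum at ωB97M-V/def2-TZVP//B3LYP-D3(BJ)/def2-SVP in the gas phase. On the climb, the blind forecast of 30.0 kcal/mol for the barrier in electronic energy above the reactant at its lowest located minimum at ωB97M-V/def2-TZVP//B3LYP-D3(BJ)/def2-SVP in the gas phase came out 9.2 kcal/mol too low. For the two sides the calculation gives a reaction energy of -0.4 kcal/mol in electronic energy between the separate, relaxed molecules of the two sides at ωB97M-V/def2-TZVP//B3LYP-D3(BJ)/def2-SVP in the gas phase. On that balance, the blind forecast of -5.0 kcal/mol for the reaction energy in electronic energy between the separate, relaxed molecules of the two sides at ωB97M-V/def2-TZVP//B3LYP-D3(BJ)/def2-SVP in the gas phase came out 4.6 kcal/mol too low.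

Now we keep the geometry and change only the level: the same saddle point gives a barrier in electronic energy above the reactant at its lowest located minimum in the gas phase of 33.2 kcal/mol at B3LYP-D3(BJ)/def2-SVP, 37.8 kcal/mol at M06-2X/def2-SVP, 39.4 kcal/mol at ωB97X-D/6-311+G(d,p), 39.5 kcal/mol at ωB97X-D/def2-SVP and 39.2 kcal/mol at ωB97M-V/def2-TZVP. Against the geometry's own level, going from B3LYP-D3(BJ)/def2-SVP to M06-2X/def2-SVP//B3LYP-D3(BJ)/def2-SVP, in electronic energy in the gas phase, raises the barrier by 4.6 kcal/mol. Likewise, going from B3LYP-D3(BJ)/def2-SVP to ωB97X-D/6-311+G(d,p)//B3LYP-D3(BJ)/def2-SVP, in electronic energy in the gas phase, raises the barrier by 6.2 kcal/mol. And finally, going from B3LYP-D3(BJ)/def2-SVP to ωB97X-D/def2-SVP//B3LYP-D3(BJ)/def2-SVP, in electronic energy in the gas phase, raises the barrier by 6.3 kcal/mol.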